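A: In `C[C@H:6]([CH:2]=[CH2:5])[CH2:3][C:7](c1ccccc1)=[CH2:4]` a methyl group sits on C6 and a phenyl group on C7. C6 is joined to C3 and to C2, and C2 carries the methylene end C5. C7 is joined to C3 and carries the methylene end C4.

B: And the step as drawn?

A: It is `C[C@H:6]([CH:2]=[CH2:5])[CH2:3][C:7](c1ccccc1)=[CH2:4]>>C/[CH:6]=[CH:2]\[CH2:5][CH2:4][C:7](c1ccccc1)=[CH2:3]`. As drawn, from left to right, this step is a Cope rearrangement.

B: Which bonds change?

A: C5-C4 forms and C6-C3 breaks. C2-C6 rises to a double bond, and so does C3-C7. C5-C2 drops to a single bond, and so does C7-C4. At the transition state the reacting atoms form a ring of six atoms, a boat.

B: What would one expect from these structures alone?

A: The forecaster reasoned that both sigma bonds would change at once through a single transition state. It argued that the cyclic array of six carbons would let the forming and the breaking bond develop roughly equally. The forecaster judged that the transition state would be central, since the product should be only mildly more stable than the reactant. A single-stage path would follow, with no intermediate-like plateau.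

B: And the height of the barrier?

A: The forecaster reasoned that the methyl group on C6 would weaken the breaking bond. It mistakenly expected the phenyl group on C7 to offer some delocalization to C3: C7 is the middle carbon of the allyl unit, so radical character at C3 does not spread into a group there. On the forecaster's reasoning, both groups should lower the barrier modestly. The boat should add a penalty on the other side. The barrier should come from weighing that penalty and that help against the intrinsic barrier of the step.

B: Then let us go to the calculation. What are its terms?

A: What follows is electronic energy at B3LYP-D3(BJ)/def2-SVP in the gas phase wherever nothing else is named, with each barrier counted from the minimum at the reactant end of the path. Charges are IAO charges and bond orders are Wiberg bond orders in the IAO basis.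

B: Look at C5-C4 and C6-C3. Where do they stand on the climb?

A: At 24% of the stretch of the path in which the bonds change the electronic energy at B3LYP-D3(BJ)/def2-SVP in the gas phase is 29.8 kcal/mol above the minimum at the reactant end of the path, with C5-C4 at 2.46 Å (bond order 0.12), C6-C3 at 1.92 Å (0.74).

B: Where does the transition state lie?

A: The transition state lies at 50% of the stretch of the path in which the bonds change. The blind forecast that the transition state would be central holds: judged by how far the bond changes have come, the transition state is central.

B: How high is it?

A: The climb comes out as a barrier in electronic energy above the minimum at the reactant end of the path at B3LYP-D3(BJ)/def2-SVP in the gas phase that comes to 37.9 kcal/mol. Beside it stands a barrier in electronic energy above the minimum at the reactant end of the path at ωB97M-V/def2-TZVP//B3LYP-D3(BJ)/def2-SVP in the gas phase that comes to 45.1 kcal/mol. On the height, the blind forecast of 39.0 kcal/mol for the barrier in electronic energy above the minimum at the reactant end of the path at B3LYP-D3(BJ)/def2-SVP in the gas phase lies 1.1 kcal/mol over the calculated value and counts as a hit.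

B: Do the two bonds change together or one after the other?

A: C5-C4 reaches half of its change at 56% of the stretch of the path in which the bonds change. C6-C3 reaches half of its change at 45% of that stretch. The blind forecast that the two bonds would change together along the path has the numbers leaning against it: they put the breaking of C6-C3 ahead, though not by enough on every measure for a firm call.

B: And the shape of the path?

A: The forecast that the path would run in one stage holds: along the path the bonds change in one stage.

B: Where do C5-C4 and C6-C3 stand on the way down?

A: At 95% of the stretch of the path in which the bonds change the electronic energy at B3LYP-D3(BJ)/def2-SVP in the gas phase is 16.9 kcal/mol above the minimum at the reactant end of the path, with C5-C4 at 1.69 Å (bond order 0.90), C6-C3 at 2.61 Å (0.04). At 95% of that stretch the path is not yet at its end: the energy there lies 18.1 kcal/mol above the minimum at the product end of the path. The calculation gives a reaction energy in electronic energy between the minima at the two ends of the path at B3LYP-D3(BJ)/def2-SVP in the gas phase that comes to -1.2 kcal/mol.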